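`[BH3-:5][NH3+:1].C[C:4](C)=[N:7]c1cccc(F)c1>>[BH2:5][NH2:1].C[CH:4](C)[NH:7]c1cccc(F)c1`

`[BH3-:5][NH3+:1].CC[N:7]=[C:4](C)C>>[BH2:5][NH2:1].CC[NH:7][CH:4](C)C`

The two reactions shown share their class: either one, taken from left to right as drawn, is a transfer of two hydrogens from an amine borane to an imine.

In the 3-fluorophenyl member and the ethyl member alike, the left-hand side holds the amine borane, with H1 on N1 and H5 on B5, beside an imine whose C4 carries two methyl groups and is double-bonded to N7. The right-hand side of each holds two molecules: the boron-nitrogen molecule that remains of the amine borane, with B5 joined to N1, and a secondary amine in which C4 bears the former H5 and N7 bears the former H1. The bonds that the right-hand side has and the left-hand side has not are H1-N7 and H5-C4. Gone from the right-hand side are H1-N1 and B5-H5, and C4-N7 drops to a single bond. The one group changed from member to member is the substituent on N7, itself an atom whose bonds change, and it stands there on both sides of each reaction. In the 3-fluorophenyl member, N7 is bonded to a ring carbon of the 3-fluorophenyl group, with the fluorine at the meta position of that ring. In the ethyl member, N7 is bonded to the methylene carbon of the ethyl group.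

For both members the reaction energy is taken between the separate, relaxed molecules of the two sides, right-hand side less left-hand side; at neither level is a structure relaxed again: reactants and products stand as optimised at B3LYP-D3(BJ)/def2-SVP; reaction energies are ranked with their signs, the more negative being the lower, and not ranked at 1.0 kcal/mol or less apart; neither the kind of energy nor the medium changes: each number is an electronic reaction energy in the gas phase.

The 3-fluorophenyl member's reaction energy at B3LYP/def2-SVP amounts to -29.3 kcal/mol, the ethyl member's to -25.9 kcal/mol, so that the 3-fluorophenyl member lies 3.4 kcal/mol lower.

The 3-fluorophenyl member has a reaction energy of -29.6 kcal/mol at B3LYP-D3(BJ)/def2-SVP, the ethyl member one of -26.2 kcal/mol; the two differ by 3.4 kcal/mol, with the 3-fluorophenyl member the lower.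

The difference, the ethyl member's reaction energy less the 3-fluorophenyl member's, is what a formal exchange would cost or give: the ethyl member's reaction forwards together with the 3-fluorophenyl member's backwards.

As the level changes, the 3-fluorophenyl member's reaction energy shifts by -0.3 kcal/mol, the ethyl member's by -0.3 kcal/mol; the difference is +3.4 kcal/mol both times: unchanged to the tenth.

In this class, where 151 pairs of 125 reactions are counted, 0.2 kcal/mol is the median size of a difference's change, 0.3 kcal/mol that of a reaction energy's shift; in eight pairs out of ten the change is 0.7 kcal/mol or less; a lower member is named at B3LYP/def2-SVP in 97 pairs; at B3LYP-D3(BJ)/def2-SVP that member stays lower in 89, gives way in none, and the call is too close in 8; this pair was itself counted.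

If a further pair from the class is to be judged, take the difference as it stands at B3LYP/def2-SVP and use that value at B3LYP-D3(BJ)/def2-SVP: eight pairs out of ten stay within 0.7 kcal/mol; the ranking is kept in 89 of 97 ranked pairs; one reaction energy alone shifts by 0.3 kcal/mol in the median, more than the 0.2 kcal/mol of a difference but short of double; the counts compare one setting with the other and give no verdict on either level.

The rule holds exactly here: the difference is the same to the tenth at both settings; at B3LYP/def2-SVP as at B3LYP-D3(BJ)/def2-SVP, the lower reaction energy belongs to the 3-fluorophenyl member.

How often such an estimate holds was counted on some computed cases of the class; for further cases it may hold less often.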